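The forecaster pictured a swap of two groups between neighbouring carbons. The drawn structures show what has to change. In the reactant `C[O:8][C:1](=O)[C:2](C)(C)[NH:6]N` the methoxy oxygen O8 is bonded to the carbonyl carbon C1, and the hydrazine nitrogen N6 is bonded to C2, the carbon that bears two methyl groups. In the product `C[O:8][C:2](C)(C)[C:1](=O)[NH:6]N` the two have changed places. Two bonds are new, N6-C1 forms and C2-O8 forms. Two are given up, C1-O8 breaks and C2-N6 breaks. The four reacting atoms make a ring of four at the saddle point.

The forecaster reasoned that the lone pair on N6 would find the carbonyl carbon an easy target. It reasoned that the neighbouring amino nitrogen should sharpen that attack, so the new bond from nitrogen to C1 should be the more developed of the two forming bonds. The forecaster thought that O8 would be reluctant to give up its place next to the carbonyl group. It reasoned that the carbon with two methyl groups should be hard for O8 to reach, so the new bond from oxygen to C2 should be the longer of the two. The forecaster judged that a double exchange in a four-membered arrangement should cost much more than an ordinary addition to a carbonyl group. It thought that the methyl groups would steady any positive character on C2, and that this would be the main help available. The forecaster expected the product to lie below the reactant. It reasoned that this should keep the transition state from being late, while the amount of bond reorganisation should keep it central.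

Now the calculated saddle point. The geometry has lengths of 1.49 Å for N6-C1 and 2.24 Å for C2-O8 and 1.58 Å for C1-O8 and 2.36 Å for C2-N6 at the transition state. A length alone leaves open how far a bond has changed, and for that question the bond orders are of Wiberg's kind, in the IAO basis and the charges are IAO charges, at B3LYP-D3(BJ)/def2-SVP on the data set's geometries. For the two forming bonds, the bond order of C2-O8 at the transition state, 0.19, is smaller than that of N6-C1, 0.88. For the two breaking bonds, the bond order of C1-O8 at the transition state, 0.65, is larger than that of C2-N6, 0.18. Counted as shares of the whole change, N6-C1 has made 73% of its change in bond order at the transition state, and C2-O8 has made 19% of its change in bond order. On the breaking side, C1-O8 has made 41% of its change in bond order, and C2-N6 has made 82% of its change in bond order. Over the whole ring, on average the four forming and breaking bonds stand at 54% of their change in bond order. The charges at the carbon that trades nitrogen for oxygen, and at the oxygen that comes to it, show C2 with a charge of 0.25 e and O8 with a charge of -0.47 e.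

What remains is the cost. For the energies, the level is B3LYP-D3/TZVP in the gas phase and the energies are given in electronic energy, unless something else is named; a barrier is counted from the reactant as the data set optimised it on its own. The energies are the RGD1 data set's own, at B3LYP-D3/TZVP; the set assigned the saddle point to this reaction with a trained classifier and reports no path followed from it at a DFT level; bond orders and charges are ours, at B3LYP-D3(BJ)/def2-SVP on the data set's geometries. The calculation gives a 71.4 kcal/mol barrier in electronic energy at B3LYP-D3/TZVP in the gas phase (above the reactant as the data set optimised it on its own). Between the two sides the calculation gives a reaction energy in electronic energy at B3LYP-D3/TZVP in the gas phase (between the molecules of the two sides, each as the data set optimised it on its own) that comes to -2.1 kcal/mol. For the way back it gives a 73.5 kcal/mol reverse barrier in electronic energy at B3LYP-D3/TZVP in the gas phase (above the product as the data set optimised it on its own).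

The verdicts come item by item. On the bond from nitrogen to the carbonyl carbon: the blind forecast of 1.95 Å for N6-C1 at the transition state came out 0.46 Å too long. On the bond from oxygen to the carbon with the two methyl groups: the forecast of 2.05 Å for C2-O8 came out 0.19 Å too short. On the position of the saddle point: the blind forecast that the transition state would be central holds: the saddle point is central. On the height of the climb: the blind forecast of 62.0 kcal/mol for the barrier in electronic energy at B3LYP-D3/TZVP in the gas phase (above the reactant as the data set optimised it on its own) came out 9.4 kcal/mol too low.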